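`O=c1o[cH:7][cH:8][cH:3][c:6]1F.c1ccc([C:9]#[CH:4])nc1>>O=C1O[C@H:7]2[CH:8]=[CH:3][C@:6]1(F)[CH:4]=[C:9]2c1ccccn1`

`O=c1o[cH:7][cH:8][cH:3][c:6]1F.C[Si](C)(C)[C:9]#[CH:4]>>C[Si](C)(C)[C:9]1=[CH:4][C@:6]2(F)C(=O)O[C@H:7]1[CH:8]=[CH:3]2`

As drawn, from left to right, either reaction is a Diels-Alder reaction of a 2-pyrone with an alkyne.

The single change between the two structures lies on C9 of the alkyne: the 2-pyridyl member carries a pyridine ring there, joined through the ring carbon next to the nitrogen, and the trimethylsilyl member carries a silicon atom with three methyl groups. In each alkyne C9 is triply bonded to C4, and C4 bears a hydrogen.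

The partner is the same in both reactions. It is a pyrone, a six-membered ring of five carbons and one oxygen, with a carbonyl group on the ring carbon beside that oxygen. Fluorine stands on C6, the ring carbon bonded to the carbonyl carbon, and C7 is the ring carbon bonded to the ring oxygen. C3 and C8 link these two, and C6, C3, C8 and C7 make up the diene.

In both reactions two bonds form, C6-C4 and C7-C9, and no bond breaks as drawn. C6-C3 drops to a single bond, as does C8-C7. C3-C8 rises to a double bond. C4-C9, triple in the alkyne, is double in the product. The changed group stands directly on a reacting atom: C9 is one end of C7-C9.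

Each product is a bridged bicycle with C6 and C7 as bridgeheads, linked by three bridges of two atoms each: C3 and C8, C4 and C9, and the ester group. Fluorine stays on C6, and the 2-pyridyl or trimethylsilyl group stays on C9.

Electronic energy and the gas phase apply to every barrier here; the zero of both barriers is the separated molecules; the geometries come from B3LYP-D3(BJ)/def2-SVP for both levels; gaps of 1.0 kcal/mol or less are left uncalled.

At B3LYP-D3(BJ)/def2-SVP, the 2-pyridyl member has a barrier of 13.5 kcal/mol and the trimethylsilyl member one of 14.9 kcal/mol; the 2-pyridyl member's is the lower by 1.4 kcal/mol.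

The 2-pyridyl member comes to a barrier of 17.7 kcal/mol at B3LYP-D3(BJ)/def2-TZVP, the trimethylsilyl member to one of 18.6 kcal/mol; with 0.9 kcal/mol between the two, the barriers are too close to call.

Between B3LYP-D3(BJ)/def2-SVP and B3LYP-D3(BJ)/def2-TZVP the two barriers move by +4.2 kcal/mol (the 2-pyridyl member) and +3.7 kcal/mol (the trimethylsilyl member); with its sign, as the trimethylsilyl member's barrier less the 2-pyridyl member's, the gap reads +1.4 kcal/mol and then +0.9 kcal/mol: a move of 0.5 kcal/mol.

Among 533 counted pairs that 315 reactions of the class form, by size, the median move is 3.7 kcal/mol for a barrier and 0.5 kcal/mol for a gap, and eight gaps of ten move by 1.0 kcal/mol or less; the order that is called at B3LYP-D3(BJ)/def2-SVP, in 344 pairs, stands at B3LYP-D3(BJ)/def2-TZVP in 296, is turned round in none and is too close to call in 48; this pair is one of those counted.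

Should a further pair of this class come up, the gap at B3LYP-D3(BJ)/def2-SVP stands for the gap at B3LYP-D3(BJ)/def2-TZVP, give or take 1.0 kcal/mol in eight cases of ten; the barriers themselves move at least twice as far: 3.7 kcal/mol in the median against 0.5 kcal/mol; these numbers leave aside how near either level comes to the truth.

This pair's own move of the gap, 0.5 kcal/mol, lies within the 1.0 kcal/mol that covers eight cases of ten; the pair's order, called at B3LYP-D3(BJ)/def2-SVP, comes too close to call at B3LYP-D3(BJ)/def2-TZVP.

How often such an estimate holds was counted on some computed cases of the class; for further cases it may hold less often.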